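The groups on the reacting atoms can be read straight from the drawing: `C=C/[CH:9]=[N+:5](/C)[O-:3].C[C:4](C)=[CH:2][N+](=O)[O-]>>C=C[C@H:9]1[N:5](C)[O:3][C@@H:2]([N+](=O)[O-])[C:4]1(C)C`. C9 carries a vinyl group and stands in a double bond to N5, which bears a methyl group and O3. C4 carries two methyl groups, and C2, at the other end of its double bond, carries the nitro group.

Which bonds must change? Two bonds form, C9-C4 and O3-C2, and a ring of five atoms closes. C9-N5 drops to a single bond, and so does C4-C2.

The step drawn here, read from left to right, is a 1,3-dipolar cycloaddition of a nitrone to an alkene.

How high should the climb be? The forecaster reasoned that a new bond to the doubly methylated C4 would be costly. It reasoned that the vinyl group on C9 would lose its conjugation with the nitrone. The forecaster concluded that both costs would raise the barrier.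

How much energy should the step release? The forecaster reasoned that trading two pi bonds for two sigma bonds would release a great deal. It expected the lost conjugation and the new quaternary carbon to trim that release.

Now the climb itself. Unless something else is named, barriers are counted from the separated molecules and given in electronic energy, in the gas phase, at ωB97M-V/def2-TZVP//B3LYP-D3(BJ)/def2-SVP. For this saddle point, the calculation gives a barrier that comes to 18.8 kcal/mol above the separated molecules, in electronic energy at ωB97M-V/def2-TZVP//B3LYP-D3(BJ)/def2-SVP in the gas phase. The blind forecast of 18.0 kcal/mol for the barrier in electronic energy above the separated molecules at ωB97M-V/def2-TZVP//B3LYP-D3(BJ)/def2-SVP in the gas phase was 0.8 kcal/mol too low, which counts as a hit.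

What happens when the bare electronic energy gives way to other kinds of energy? Zero-point energy is the vibrational energy that a molecule keeps even at absolute zero. With that term included, the calculation has a barrier that comes to 20.2 kcal/mol above the separated molecules, in electronic energy with zero-point energy at ωB97M-V/def2-TZVP//B3LYP-D3(BJ)/def2-SVP in the gas phase. Next comes a barrier that comes to 19.5 kcal/mol above the separated molecules, in enthalpy at ωB97M-V/def2-TZVP//B3LYP-D3(BJ)/def2-SVP in the gas phase. The step to free energy brings a barrier that comes to 34.6 kcal/mol above the separated molecules, in free energy (harmonic, 1 atm) at ωB97M-V/def2-TZVP//B3LYP-D3(BJ)/def2-SVP in the gas phase. The treatment of low modes gives a barrier that comes to 34.6 kcal/mol above the separated molecules, in free energy (low modes after Grimme, 1 atm) at ωB97M-V/def2-TZVP//B3LYP-D3(BJ)/def2-SVP in the gas phase. A change of standard state then gives a barrier that comes to 32.7 kcal/mol above the separated molecules, in free energy (low modes after Grimme, 1 M) at ωB97M-V/def2-TZVP//B3LYP-D3(BJ)/def2-SVP in the gas phase.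

What do other levels make of the same structures? Keeping the structures of the saddle point and of the minima on both sides as B3LYP-D3(BJ)/def2-SVP gave them, the barrier in electronic energy above the separated molecules in the gas phase is 14.3 kcal/mol at B3LYP-D3(BJ)/def2-SVP, 14.3 kcal/mol at M06-2X/6-31G(d), 20.6 kcal/mol at M06-2X/def2-TZVP, 12.5 kcal/mol at PBE0-D3(BJ)/def2-SVP and 18.8 kcal/mol at ωB97M-V/def2-TZVP.

And what does each shift come to, level by level? To begin, set against B3LYP-D3(BJ)/def2-SVP, M06-2X/6-31G(d)//B3LYP-D3(BJ)/def2-SVP moves the barrier, counted from the separated molecules, by 0.0 kcal/mol: the two values count as about the same; both barriers are in electronic energy in the gas phase. Next, set against B3LYP-D3(BJ)/def2-SVP, M06-2X/def2-TZVP//B3LYP-D3(BJ)/def2-SVP raises the barrier, counted from the separated molecules, by 6.3 kcal/mol; both barriers are in electronic energy in the gas phase. The third comparison is this: set against B3LYP-D3(BJ)/def2-SVP, PBE0-D3(BJ)/def2-SVP//B3LYP-D3(BJ)/def2-SVP lowers the barrier, counted from the separated molecules, by 1.8 kcal/mol; both barriers are in electronic energy in the gas phase.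

Solvent comes in last. Going from the gas phase to a conductor-like polarizable continuum model of toluene at B3LYP-D3(BJ)/def2-SVP, in electronic energy, raises the barrier, counted from the separated molecules, by 1.8 kcal/mol. In the second model, going from the gas phase to the SMD (solvation model based on density) continuum model of toluene at B3LYP-D3(BJ)/def2-SVP, in electronic energy, raises the barrier, counted from the separated molecules, by 2.6 kcal/mol. With the other solvent, going from the gas phase to a conductor-like polarizable continuum model of acetonitrile at B3LYP-D3(BJ)/def2-SVP, in electronic energy, raises the barrier, counted from the separated molecules, by 3.1 kcal/mol. Its second model completes the survey: going from the gas phase to the SMD (solvation model based on density) continuum model of acetonitrile at B3LYP-D3(BJ)/def2-SVP, in electronic energy, raises the barrier, counted from the separated molecules, by 2.7 kcal/mol.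

Where does the step lead? The two sides show a -31.9 kcal/mol reaction energy between the separate, relaxed molecules of the two sides, in electronic energy at ωB97M-V/def2-TZVP//B3LYP-D3(BJ)/def2-SVP in the gas phase. The blind forecast of -21.0 kcal/mol for the reaction energy in electronic energy between the separate, relaxed molecules of the two sides at ωB97M-V/def2-TZVP//B3LYP-D3(BJ)/def2-SVP in the gas phase was 10.9 kcal/mol too high. The path itself has a -22.6 kcal/mol reaction energy between the minima at the two ends of the path, in electronic energy at ωB97M-V/def2-TZVP//B3LYP-D3(BJ)/def2-SVP in the gas phase. The level of the geometries shows a -12.5 kcal/mol reaction energy between the minima at the two ends of the path, in electronic energy at B3LYP-D3(BJ)/def2-SVP in the gas phase.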